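Student: How far does the barrier of this step differ from one level of theory to another?

Tutor: Begin with what is drawn: `C[C:3]([CH3:6])=[C:9](C)/[CH:1]=[N:8]/c1ccccc1F>>C[C:3](=[CH2:6])/[C:9](C)=[CH:1]\[NH:8]c1ccccc1F`. On the left, C3 carries two methyl groups, and one of them is C6, with H6 on it. C3 is double-bonded to C9, which holds a methyl group of its own and is joined to C1. C1 is the imine carbon, double-bonded to N8, and N8 bears a benzene ring with fluorine next to the point of attachment.

Now compare the right-hand side. H6-C6 breaks and H6-N8 forms. C6-C3 rises to a double bond, C3-C9 drops to a single bond, C9-C1 rises to a double bond, and C1-N8 drops to a single bond.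

The step drawn here, read from left to right, is a [1,5] sigmatropic shift of hydrogen from a methyl group, cis to the imine carbon and facing the lone pair of nitrogen, to the nitrogen of a 1-azadiene, giving a dienamine.

The saddle point and the minima on both sides were optimised at B3LYP-D3(BJ)/def2-SVP, and every other level here is a single point on those structures. Unless something else is named, barriers are counted from the reactant at its lowest located minimum and given in electronic energy, in the gas phase, at B3LYP-D3(BJ)/def2-SVP. Two questions are open. What does each other level do to the barrier, and how high is the barrier at each?

Take the shifts level by level. In the calculation, from B3LYP-D3(BJ)/def2-SVP to B3LYP/6-31G(d)//B3LYP-D3(BJ)/def2-SVP the barrier, counted from the reactant at its lowest located minimum, rises by 4.8 kcal/mol; both barriers are in electronic energy in the gas phase. Keep that basis set and change the functional, and from B3LYP-D3(BJ)/def2-SVP to M06-2X/6-31G(d)//B3LYP-D3(BJ)/def2-SVP the barrier, counted from the reactant at its lowest located minimum, rises by 5.3 kcal/mol; both barriers are in electronic energy in the gas phase. Return to the basis set of the geometry's own level with another functional, and from B3LYP-D3(BJ)/def2-SVP to PBE0-D3(BJ)/def2-SVP//B3LYP-D3(BJ)/def2-SVP the barrier, counted from the reactant at its lowest located minimum, falls by 1.7 kcal/mol; both barriers are in electronic energy in the gas phase. The remaining level brings a new functional and a new basis set, and from B3LYP-D3(BJ)/def2-SVP to ωB97M-V/def2-TZVP//B3LYP-D3(BJ)/def2-SVP the barrier, counted from the reactant at its lowest located minimum, rises by 4.2 kcal/mol; both barriers are in electronic energy in the gas phase.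

What are the barriers themselves? Keeping the structures of the saddle point and of the minima on both sides as B3LYP-D3(BJ)/def2-SVP gave them, the barrier in electronic energy above the reactant at its lowest located minimum in the gas phase is 26.0 kcal/mol at B3LYP-D3(BJ)/def2-SVP, 30.8 kcal/mol at B3LYP/6-31G(d), 31.3 kcal/mol at M06-2X/6-31G(d), 24.3 kcal/mol at PBE0-D3(BJ)/def2-SVP and 30.2 kcal/mol at ωB97M-V/def2-TZVP.

Now the reaction energies, starting again from the geometry's own level. The step comes with a reaction energy that comes to 1.5 kcal/mol in electronic energy between the reactant and the product, each at its lowest located minimum at B3LYP-D3(BJ)/def2-SVP in the gas phase. Next stands a reaction energy that comes to 6.5 kcal/mol in electronic energy between the reactant and the product, each at its lowest located minimum at B3LYP/6-31G(d)//B3LYP-D3(BJ)/def2-SVP in the gas phase. Then comes a reaction energy that comes to 4.6 kcal/mol in electronic energy between the reactant and the product, each at its lowest located minimum at M06-2X/6-31G(d)//B3LYP-D3(BJ)/def2-SVP in the gas phase. After that stands a reaction energy that comes to 1.1 kcal/mol in electronic energy between the reactant and the product, each at its lowest located minimum at PBE0-D3(BJ)/def2-SVP//B3LYP-D3(BJ)/def2-SVP in the gas phase. The series closes with a reaction energy that comes to 1.9 kcal/mol in electronic energy between the reactant and the product, each at its lowest located minimum at ωB97M-V/def2-TZVP//B3LYP-D3(BJ)/def2-SVP in the gas phase.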